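`CC(C)C[CH2:8][c:4]1[n:1][o:6][c:2](=O)[o:7]1`

Bonds to make and break: C8-N1 forms, while C8-C4, N1-O6 and C2-O7 break. In the same step C4-O7 rises to a double bond, and O6-C2 rises to a double bond too. The full labelled reaction, for reference: `CC(C)C[CH2:8][c:4]1[n:1][o:6][c:2](=O)[o:7]1>>CC(C)C[CH2:8][N:1]=[C:4]=[O:7].O=[C:2]=[O:6]`.

Now the molecules, so I can rebuild this later from the drawing alone. The reactant is `CC(C)CCc1noc(=O)o1`. It is neutral and holds one five-membered ring, made of two carbons, one nitrogen and two oxygens. With labels it reads `CC(C)C[CH2:8][c:4]1[n:1][o:6][c:2](=O)[o:7]1`. Going round the ring from C4, I meet N1, O6, C2 and O7, and O7 is bonded to C4 again. C2 carries a carbonyl oxygen outside the ring, an atom with no label of its own. N1 and O6 carry no substituent. C4 carries the one chain on the ring, an isopentyl group attached through C8. Note to self: C8 is a methylene carbon, the next carbon out is a second methylene, and then comes a methine bearing two methyl groups.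

Two molecules come out. One is the isocyanate `CC(C)CCN=C=O`, labelled `CC(C)C[CH2:8][N:1]=[C:4]=[O:7]`. The isopentyl group is still whole, and it now sits on N1 through C8; from there the atoms run N1, C4, O7 to the end of the molecule. Beyond C8, the chain is drawn the same in reactant and product. The other is carbon dioxide, `O=C=O`, labelled `O=[C:2]=[O:6]`: C2 carrying O6 and the unlabelled carbonyl oxygen. So of the five ring atoms, N1, C4 and O7 stay with the chain, and C2 and O6 leave it.

This reaction's class has a card, which rests on 32 reactions of our own computing; each is, as drawn, a loss of carbon dioxide from a dioxazolone to an isocyanate (the Lossen type), and has a path that joins its two ends; all of them start from a 1,4,2-dioxazol-5-one whose group at position 3 is bound through a saturated carbon or is a 2-bromophenyl, 2-furyl, oxazol-2-yl or pyridin-3-yl group, and have 7 to 13 non-hydrogen atoms in all; of this reaction the same holds, and the card was counted without it. At ωB97M-V/def2-TZVP//B3LYP-D3(BJ)/def2-SVP in the gas phase, all energies are electronic; a barrier counts from the minimum at the reactant end of the path. The card's median barrier, 42.3 kcal/mol, serves as the estimate for this reaction; eight of ten of the card's barriers lie between 41.5 kcal/mol and 43.8 kcal/mol. How far such an estimate carries, the members show: left out in turn and given the median of the others, they are missed by 1.2 kcal/mol on the mean; for 88% of them the estimate lies within two kcal/mol. This reaction's barrier from the calculation itself is 42.2 kcal/mol. That lies inside the span of the card's middle eight tenths. The estimate is 0.1 kcal/mol too high; this miss is smaller than the card's mean error, 1.2 kcal/mol. At the saddle point, C8-N1 measures 2.16 Å to 2.29 Å in eight of ten of the card's reactions; the estimate, their median, is 2.21 Å, the calculated length 2.20 Å, 0.01 Å apart; C8-C4 measures 1.53 Å to 1.62 Å in eight of ten of the card's reactions; the estimate, their median, is 1.57 Å, the calculated length 1.57 Å, 0.00 Å apart; N1-O6 measures 1.92 Å to 1.96 Å in eight of ten of the card's reactions; the estimate, their median, is 1.93 Å, the calculated length 1.94 Å, 0.01 Å apart; C2-O7 measures 2.15 Å to 2.25 Å in eight of ten of the card's reactions; the estimate, their median, is 2.19 Å, the calculated length 2.19 Å, 0.00 Å apart. The saddle point is central, judged by how far the bond changes have come.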